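What could the forecaster see? It saw the structures and the bonds that change. It saw no computed number.

I look at the same drawing: `Oc1c(cc(cc1C(=O)C#C[c:9]1ccc(OC)[c:6]([cH:4]1)OC)Cl)Cl.[CH3:7]>>[C:9]1(C#CC(c2c(O)c(cc(Cl)c2)Cl)=O)[C@@H:4]([C:6](OC)C(=CC=1)OC)[CH3:7]`. The drawing shows an addition of a small carbon radical to a ring carbon of a six-membered aromatic ring.

I commit to a reading of the labels. C7 is the carbon of the methyl radical. C4 bears a hydrogen and sits in the ring between C9 and C6. C6 bears a methoxy group. C9 bears the triple bond that runs on to the ketone. C4-C7 forms, and it is the one new bond. In the product C4 bears both the methyl group and its hydrogen, and C4-C6 and C9-C4 drop to single bonds.

Now the forecaster's reasoning. The forecaster assumed plain benzene as its yardstick. The forecaster reasoned that attack at C4 puts the unpaired spin mainly on C6, C9 and the ring carbon para to C4. It reasoned that spin on C9 could spread into the triple bond and towards the carbonyl group. That spread should help the product and should help the transition state to a lesser extent. The forecaster argued that the methoxy group on C6 should give the neighbouring radical centre some help too. It thought the slightly nucleophilic methyl radical would gain little from the methoxy groups and a bit from the electron-withdrawing ketone chain. The ortho methoxy group might add a slight penalty. The forecaster concluded that the barrier should fall a little below the benzene value. It expected a somewhat earlier transition state, so the forming C4-C7 bond should be typical of methyl addition to an aromatic carbon.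

Now I need energies. Before any of them I fix the convention: barriers count from the separate molecules, in gas-phase electronic energy. The source of the geometries and energies is OrbMol v2, which is a neural network potential.

How high is the step? The calculation puts it at a 7.0 kcal/mol barrier. The blind guess of 7.5 kcal/mol for the barrier lay 0.5 kcal/mol too high. The path began from one starting conformer.

What about the two sides? Here I find a reaction energy of -18.9 kcal/mol between the isolated, relaxed molecules of both sides.

I turn to geometry and take the ring bonds. The reactant has C4-C6 of length 1.38 Å at the start of the path and C9-C4 measuring 1.41 Å at the reactant end of the path. At the saddle point I read C4-C6 measuring 1.40 Å in the transition structure and C9-C4 measuring 1.43 Å at the transition state. The computed structures then give C4-C6 of length 1.50 Å at the path's product end and C9-C4 measuring 1.51 Å at the end of the path.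

The new bond remains. I note C4-C7 at 1.55 Å at the path's end. Beside it stands C4-C7 measuring 2.21 Å at the saddle. The guess of 2.28 Å for C4-C7 came out 0.07 Å too long. The potential imitates ωB97M-V with def2-TZVPD. To agree with DFT on similar steps, the energy of the separated reactants was raised by four tenths of a kcal/mol.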